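`CC[c:7]1o[cH:8][cH:3][cH:6]1.N#C[C:4]#[C:5]C#N>>CC[C@:7]12O[C@H:8]([CH:3]=[CH:6]1)[C:5](C#N)=[C:4]2C#N`

`CO[c:7]1o[cH:8][cH:3][cH:6]1.N#C[C:4]#[C:5]C#N>>CO[C@:7]12O[C@H:8]([CH:3]=[CH:6]1)[C:5](C#N)=[C:4]2C#N`

One class holds both reactions shown: taken from left to right as drawn, either one is a Diels-Alder reaction with an alkyne as the dienophile.

The ethyl member and the methoxy member differ at one position: C7 carries an ethyl group in one and a methoxy group in the other. On the left-hand side of each reaction stand two separate molecules: a furan ring bearing that group on C7, and an alkyne whose carbons C4 and C5 each carry a cyano group. On the right-hand side stands one molecule. Two bonds form, C7-C4 and C8-C5, and neither has a counterpart on the left-hand side. They close a six-membered ring of C7, C4, C5, C8, C3 and C6, across which the ring oxygen bridges C7 and C8. C7-C6 and C3-C8, double in the furan ring as drawn, each drop to a single bond, and C6-C3 rises to a double bond. C4-C5, a triple bond on the left-hand side, is a double bond on the right-hand side. No bond breaks. The changed group stands directly on an atom whose bonds change, on both sides: on the left-hand side on C7 of the furan ring, beside the ring oxygen, and on the right-hand side on C7 at the bridge, bonded to the ring oxygen, C6 and C4.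

Two reaction energies within 1.0 kcal/mol of each other are too close to call; otherwise the more negative one is named as the lower; a reaction energy is, for both members, the difference between the separate, relaxed molecules of the two sides, left-hand side subtracted from right-hand side; what is compared throughout is the electronic reaction energy at B3LYP-D3(BJ)/def2-SVP; the four numbers rest on the structures optimised in the gas phase.

In the gas phase the ethyl member shows a reaction energy of -17.2 kcal/mol, the methoxy member one of -18.6 kcal/mol; the methoxy member's reaction energy is the lower of the two, by 1.4 kcal/mol.

The ethyl member's reaction energy in a conductor-like polarizable continuum model of acetonitrile amounts to -20.0 kcal/mol, the methoxy member's to -20.2 kcal/mol, 0.2 kcal/mol from each other: no lower member is named.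

Run the methoxy member's reaction forwards and the ethyl member's backwards, on paper: the energy of that exchange is the methoxy member's reaction energy less the ethyl member's.

As the medium changes, the ethyl member's reaction energy shifts by -2.8 kcal/mol, the methoxy member's by -1.6 kcal/mol; that takes the difference from -1.4 kcal/mol to -0.2 kcal/mol: a change of 1.2 kcal/mol.

The count for this class covers 112 pairs built from 157 reactions: 0.4 kcal/mol is the median size of a difference's change, 1.0 kcal/mol that of a reaction energy's shift; in eight pairs out of ten the change is 0.9 kcal/mol or less; for the 92 pairs that can be ranked in the gas phase, the ranking in the conductor-like model of acetonitrile is the same in 84, reversed in none and too close to call in 8; this pair is one of the pairs counted for the class.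

In the case of one more pair from this class, take the difference in the conductor-like model of acetonitrile to be its value in the gas phase: within 0.9 kcal/mol of that value eight times out of ten; in 84 of the 92 ranked pairs the lower member stays the same; single reaction energies are shifted at least twice as much, 1.0 kcal/mol against 0.4 kcal/mol in the median; the counts compare one setting with the other and give no verdict on the continuum model.

Carried over unchanged, this pair's difference would be off by 1.2 kcal/mol, outside the 0.9 kcal/mol allowed; the ranking that can be given in the gas phase, with the methoxy member lower, is too close to call in the conductor-like model of acetonitrile.

How often such an estimate holds was counted on some computed cases of the class; for further cases it may hold less often.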